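The groups at the reacting atoms can be read straight from the drawn reaction, `C[Si:6](C)(C)[C@H:9]1[CH:2]=[CH:7][CH:1]=[C:8]1[N+](=O)[O-]>>C[Si:6](C)(C)[C@@:8]1([N+](=O)[O-])[CH:9]=[CH:2][CH:7]=[CH:1]1`. On the left, Si6 carries three methyl groups and is bound to the ring atom C9, which also bears one hydrogen. One ring neighbour of C9, the carbon C8, bears a nitro group and no hydrogen; the other neighbour, C2, bears one hydrogen. The nitro group is drawn with a positive formal charge on nitrogen and a negative formal charge on one oxygen, so the molecule as a whole is neutral. The ring of the reactant is made of five carbon atoms, C9, C2, C7, C1 and C8, and its two double bonds are C7-C2 and C8-C1. C9 is the one ring carbon with four single bonds. On the right, Si6 and its three methyl groups are bound to C8, which still bears the nitro group, and C8 is now the ring carbon with four single bonds. Its two ring neighbours, C9 and C1, each bear one hydrogen and each stand in a double bond, C9 to C2 and C1 to C7. The step drawn here, read from left to right, is a [1,5]-sigmatropic shift of a silyl group around a cyclopentadiene ring. Two bonds to silicon change: Si6-C8 forms and Si6-C9 breaks. Si6 leaves C9 and ends on C8, two ring atoms that are directly bonded on both sides of the arrow. Four ring bonds change with them. C9-C2 rises to a double bond and C1-C7 rises to a double bond, while C8-C1 drops to a single bond and C7-C2 drops to a single bond. The ring of the product still holds five carbon atoms and two double bonds, now in new places. The nitro group stays on C8, each methyl group stays on Si6, and the hydrogens on C9, C2, C7 and C1 stay where they are drawn. Both sides contain the same atoms, and no second molecule enters the step. A bond's progress is the share made of its change in Wiberg bond order from end to end of the path; the energies, electronic, in the gas phase, at B3LYP-D3(BJ)/def2-SVP, count from the minimum at the reactant end of the path. The step has a barrier of 15.8 kcal/mol and a reaction energy of +4.6 kcal/mol. The saddle point in numbers: Si6-C8 2.26 Å (bond order 0.33) and Si6-C9 2.27 Å (bond order 0.33). The 152 steps of its class, computed alike, have a median of 51% for how far the two forming and breaking bonds have come at the saddle point, and eight of ten lie between 49% and 54%; here it is 52% on the mean: this step lies inside that span. These steps split at their median reaction energy, +1.4 kcal/mol: the half with the lower reaction energies has its saddle points at a median of 50%, the other half at 52%: in this class the bonds have come less far at the saddle points of the steps with the lower reaction energies; this step is of the half with the higher reaction energies. Over 87 classes computed alike the classes' saddle points lie at a median of 27% in the most downhill third of the classes, by their median reaction energies (-107.9 kcal/mol to -31.5 kcal/mol), of 39% in the middle third and of 51% in the third at the uphill end (-9.5 kcal/mol to +39.7 kcal/mol); this step's class, at +1.4 kcal/mol, stands in the last third; for related steps textbooks know this direction, the more downhill the earlier the saddle point, as the Hammond postulate. Eight of ten or more of the steps of this step's class keep within 3 points of its median; allow for as much on a next step of the class; less far the lower that next step's reaction energy.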